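The bonds to be made and broken can be read off `CC(=O)[C:9]#[N+:6][S-:3].FC(F)(F)Oc1ccc([C:4]#[N:1])cc1>>CC(=O)[c:9]1[n:6][s:3][c:4](-c2ccc(OC(F)(F)F)cc2)[n:1]1`.

As drawn, from left to right, this step is a 1,3-dipolar cycloaddition of a nitrile sulfide to a nitrile.

Which bonds are new? Two bonds form, C9-N1 and S3-C4.

Which bonds are broken? None of the drawn links is cut. C9-N6 and N1-C4 are triple bonds on the left of the arrow and bonds of a ring on the right.

What is the nitrile sulfide? `CC(=O)[C:9]#[N+:6][S-:3]` is a chain of three reacting atoms, C9, N6 and S3, in which C9 is triply bonded to N6. N6 carries the formal positive charge and S3 the formal negative charge. C9 bears an acetyl group, joined through its carbonyl carbon.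

What is the nitrile? `[N:1]#[C:4]c1ccc(OC(F)(F)F)cc1` is a substituted benzonitrile. C4 and N1 make up its cyano group: N1 is the terminal atom and bears nothing else, while C4 is bonded to a benzene ring. On the ring carbon opposite the one that holds C4 stands a trifluoromethoxy group, attached through its oxygen.

Which atoms meet? C9, at one end of the chain, meets N1, and S3, at the other end, meets C4. N6 stands in the middle of the chain and gains no new partner.

What is new in the product? `CC(=O)[c:9]1[n:6][s:3][c:4](-c2ccc(OC(F)(F)F)cc2)[n:1]1` holds a five-membered thiadiazole ring, closed by C9-N1 and S3-C4. C9 bears the acetyl group and C4 the aryl group, and the formal charges on N6 and S3 are gone.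

On geometries from B3LYP-D3(BJ)/def2-SVP throughout: electronic energies in the gas phase, with barriers from the separated molecules. Between M06-2X/def2-TZVP and ωB97M-V/def2-TZVP this step's barrier moves by -1.9 kcal/mol: from 8.5 kcal/mol to 6.6 kcal/mol. In its class, 32 steps computed alike, the same change comes to -1.7 kcal/mol in the median and to between -1.9 kcal/mol and -1.0 kcal/mol in eight of ten: this step lies at the lower edge of that span. In eight of ten or more of these steps the class's median, added to the barrier at M06-2X/def2-TZVP, gave the barrier at ωB97M-V/def2-TZVP to within 0.7 kcal/mol: on a next step of the class computed alike allow for that much. For this step the sum is 6.8 kcal/mol and the barrier at ωB97M-V/def2-TZVP 6.6 kcal/mol: 0.2 kcal/mol apart, within the allowance; with nothing added the two barriers lie 1.9 kcal/mol apart; this step is one of the 32 steps counted.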